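`O=[C:4]=[CH:6]Cl.C1C[CH:5]=[CH:1]1`

The bonds at stake are C6-C5, C4-C1, C6-C4 and C1-C5 in `O=[C:4]=[CH:6]Cl.C1C[CH:5]=[CH:1]1>>O=[C:4]1[C@@H:6](Cl)[C@@H:5]2CC[C@H:1]12`. As drawn, from left to right, this step is a [2+2] cycloaddition of a ketene with an alkene to a cyclobutanone.

Two bonds have to be made: C6-C5 and C4-C1. Nothing comes apart outright. Instead, C6-C4 drops to a single bond, and C1-C5 drops to a single bond. The ketene is chloroketene: C4 is its central carbon, double-bonded to oxygen, and C6 is its end carbon, carrying one chlorine and one hydrogen. The alkene is cyclobutene: C1 and C5 are its two alkene carbons, each carrying one hydrogen and one methylene of the ring. The product has a new four-membered ring, a cyclobutanone, fused to the old ring along C1-C5. C4 is now its ketone carbon, and C6 is a ring carbon bearing the chlorine.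

Gas phase, electronic energies, barriers from the separated molecules; the geometries come from B3LYP-D3(BJ)/def2-SVP. This step's barrier reads 18.7 kcal/mol at B3LYP/def2-SVP and 12.9 kcal/mol at B3LYP-D3(BJ)/def2-SVP, a move by -5.8 kcal/mol. Its class, 76 steps computed alike, has a median of -6.1 kcal/mol for that change, with eight of ten from -7.0 kcal/mol to -5.2 kcal/mol: this step lies inside that span. For a next step of this class computed alike: add the class's median to the barrier at B3LYP/def2-SVP and allow for 0.9 kcal/mol: in eight of ten or more of these steps the sum lay that near the barrier at B3LYP-D3(BJ)/def2-SVP. This step's own barriers, 18.7 kcal/mol at B3LYP/def2-SVP and 12.9 kcal/mol at B3LYP-D3(BJ)/def2-SVP, differ by 5.8 kcal/mol; adding the median gives 12.6 kcal/mol and leaves 0.3 kcal/mol: within the allowance. This step is itself among the 76 steps counted.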